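Bonds to break in `CO[C:8]1=[C:5](C)[CH2:1][C:6](=O)[O:7][CH2:4]1>>CO[C:8]([C:5](C)=[CH2:1])=[CH2:4].O=[C:6]=[O:7]`: C1-C6 and C4-O7. Bonds to make: none between atoms that start apart; instead C1-C5, C8-C4 and O7-C6 each rise to a double bond, and C5-C8 drops to a single bond. Reading the reactant: a six-membered ring runs C8, C5, C1, C6, O7, C4. C8 carries the methoxy group, C5 the methyl group, C6 the carbonyl oxygen, and C1 and C4 are the two ring methylenes. In the diene those two methylenes are the ends, with C5 and C8 in the middle keeping their groups, while C6 and O7 leave with the carbonyl oxygen as carbon dioxide. As drawn, from left to right, this step is a retro-hetero-Diels-Alder loss of carbon dioxide from a 3,6-dihydro-2-pyranone to a diene.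

The saddle point and the minima on both sides were optimised at B3LYP-D3(BJ)/def2-SVP in the gas phase. B3LYP/def2-SVP, B3LYP/6-31G(d) and M06-2X/6-311+G(d,p) are single points on those geometries. How high is this saddle point above the reactant? How far does that height differ from level to level? And where do the separated products land relative to the reactant?

One convention for everything below: barriers are counted from the reactant at its lowest located minimum; unless something else is named they are given in electronic energy, in the gas phase, at B3LYP-D3(BJ)/def2-SVP.

Shifts come before barriers in these notes, so the sizes of the changes stay in view. First the dispersion term, on its own. At B3LYP-D3(BJ)/def2-SVP, in electronic energy, the D3(BJ) dispersion term moves the barrier, counted from the reactant at its lowest located minimum, by 0.8 kcal/mol, which counts as about the same. Next comes another single point: going from B3LYP-D3(BJ)/def2-SVP to B3LYP/6-31G(d)//B3LYP-D3(BJ)/def2-SVP, in electronic energy in the gas phase, moves the barrier, counted from the reactant at its lowest located minimum, by 0.0 kcal/mol, which counts as about the same. Then the remaining level: going from B3LYP-D3(BJ)/def2-SVP to M06-2X/6-311+G(d,p)//B3LYP-D3(BJ)/def2-SVP, in electronic energy in the gas phase, raises the barrier, counted from the reactant at its lowest located minimum, by 6.3 kcal/mol.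

Now the barriers, in the same order. At the base of the list the calculation finds a barrier in electronic energy above the reactant at its lowest located minimum at B3LYP-D3(BJ)/def2-SVP in the gas phase that comes to 37.9 kcal/mol. Then comes a barrier in electronic energy above the reactant at its lowest located minimum at B3LYP/def2-SVP//B3LYP-D3(BJ)/def2-SVP in the gas phase that comes to 38.7 kcal/mol. Next stands a barrier in electronic energy above the reactant at its lowest located minimum at B3LYP/6-31G(d)//B3LYP-D3(BJ)/def2-SVP in the gas phase that comes to 37.9 kcal/mol. The last entry is a barrier in electronic energy above the reactant at its lowest located minimum at M06-2X/6-311+G(d,p)//B3LYP-D3(BJ)/def2-SVP in the gas phase that comes to 44.2 kcal/mol.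

Now the products. The calculation puts the step at a -1.8 kcal/mol reaction energy in electronic energy between the separate, relaxed molecules of the two sides at B3LYP-D3(BJ)/def2-SVP in the gas phase. Then comes a -5.9 kcal/mol reaction energy in electronic energy between the separate, relaxed molecules of the two sides at B3LYP/def2-SVP//B3LYP-D3(BJ)/def2-SVP in the gas phase. Next stands a -4.4 kcal/mol reaction energy in electronic energy between the separate, relaxed molecules of the two sides at B3LYP/6-31G(d)//B3LYP-D3(BJ)/def2-SVP in the gas phase. The last entry is a -2.7 kcal/mol reaction energy in electronic energy between the separate, relaxed molecules of the two sides at M06-2X/6-311+G(d,p)//B3LYP-D3(BJ)/def2-SVP in the gas phase.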